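`Clc1cccc([C:8]2=[CH:5][C@@H:3]3O[C@H:9]2[CH:2]=[CH:6]3)c1`

Begin with what sits on the reacting atoms of this bicycle. C8 carries a phenyl ring bearing a chlorine, and it has a double bond to C5, which holds one hydrogen. C3 and C9 are the bridgeheads: each holds one hydrogen, and the oxygen joins them. C9 is also bonded to C2 and C3 to C6, and C2 and C6 share the second double bond of the bicycle. You are looking at a six-membered carbon ring bridged across by one oxygen. Here is the step as drawn: `Clc1cccc([C:8]2=[CH:5][C@@H:3]3O[C@H:9]2[CH:2]=[CH:6]3)c1>>Clc1cccc([C:8]#[CH:5])c1.o1[cH:3][cH:6][cH:2][cH:9]1`. As drawn, from left to right, this step is a retro-Diels-Alder loss of an alkyne from a 7-oxanorbornadiene to a furan. Two bonds break, C3-C5 and C9-C8. On the right of the arrow you can find C3, C6, C2, C9 and the oxygen in the furan ring, with C5 and C8 as the two alkyne carbons and the aryl ring still on C8.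

What would you expect from these structures alone? The forecaster reasoned that the two breaking bonds are not equivalent. The aryl group should delocalize the electron density that builds up at C8 as C9-C8 lengthens, and C5 should have no such stabilisation. The forecaster expected C9-C8 to run ahead of C3-C5. The cleavage should be concerted but asynchronous, with no intermediate or second barrier along the way. The transition state should sit roughly midway along the path. The forecaster thought that furan is easily regained, and it reasoned that the aryl group and the chlorine should have only modest electronic effects on the barrier.

Now walk along the path. Barriers are counted from the minimum at the reactant end of the path; unless something else is named they are given in electronic energy, in the gas phase, at B3LYP-D3(BJ)/def2-SVP. By bond order is meant the Wiberg bond order in the IAO basis, by charge the IAO charge. Keep your eye on C3-C5 and C9-C8: 3% into the stretch of the path in which the bonds change, the electronic energy at B3LYP-D3(BJ)/def2-SVP in the gas phase stands at 9.8 kcal/mol above the minimum at the reactant end of the path; C3-C5 is 1.58 Å long (bond order 0.94), C9-C8 is 1.71 Å long (0.86).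

Where does the transition state lie? The transition state lies at 54% of the stretch of the path in which the bonds change. The blind forecast that the transition state would be central holds: judged by how far the bond changes have come, the transition state is central. And how high is the climb? The calculation gives a barrier of 35.2 kcal/mol in electronic energy above the minimum at the reactant end of the path at B3LYP-D3(BJ)/def2-SVP in the gas phase, beside a barrier of 41.7 kcal/mol in electronic energy above the minimum at the reactant end of the path at ωB97M-V/def2-TZVP//B3LYP-D3(BJ)/def2-SVP in the gas phase. The blind forecast of 33.0 kcal/mol for the barrier in electronic energy above the minimum at the reactant end of the path at B3LYP-D3(BJ)/def2-SVP in the gas phase came out 2.2 kcal/mol too low.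

Do the two bonds change together or one after the other? The blind forecast that C9-C8 would change before C3-C5 along the path holds: along the path C3-C5 lags behind C9-C8. In numbers, C9-C8 reaches half of its change at 38% of the stretch of the path in which the bonds change, and C3-C5 reaches half of its change at 56% of that stretch. At the saddle point itself, C9-C8 is further along than C3-C5 at the transition state. For the course of the whole path, the blind forecast that the path would run in one stage holds: along the path the bonds change in one stage.

Look once more at C3-C5 and C9-C8: 99% into the stretch of the path in which the bonds change, the electronic energy at B3LYP-D3(BJ)/def2-SVP in the gas phase stands at 19.6 kcal/mol above the minimum at the reactant end of the path; C3-C5 is 2.52 Å long (bond order 0.06), C9-C8 is 2.76 Å long (0.04). The point at 99% of that stretch is not the path's end: its energy stands 13.5 kcal/mol above the minimum at the product end of the path. The calculation puts the two ends of the path at a 6.1 kcal/mol reaction energy in electronic energy between the minima at the two ends of the path at B3LYP-D3(BJ)/def2-SVP in the gas phase.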